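The bonds to be made and broken stand in the step drawn as `[H]/N=[C:5](N)/[C:2](C)=[CH:8]\[O:9]O>>C[C:2]#[CH:8].[H]/N=[C:5](\N)[O:9]O`: C5-O9 forms, C5-C2 breaks, C8-O9 breaks and C2-C8 rises to a triple bond. A carbon-oxygen bond forms, a carbon-carbon bond breaks, a carbon-oxygen bond breaks and a carbon-carbon double bond becomes a triple bond: this pattern the step shares with the other members of its class, steps that start from one molecule, all from a public data set, all recomputed alike. For the class it counts which bonds change and which of them share an atom, nothing else in the molecule; no member has more than 10 non-hydrogen atoms. The reactant is a single open-chain molecule, a vinyl hydroperoxide that carries an amidine group. Its reacting atoms run in the chain C5, C2, C8, O9. C5 is the amidine carbon: it holds an imine nitrogen, an amino nitrogen and C2. C2 holds a methyl group and is double-bonded to C8. C8 holds one hydrogen and O9, and O9 is joined to a further oxygen that ends in hydrogen. O9 and C5 therefore stand on opposite ends of the C2-C8 double bond. At the saddle point the reacting atoms C5, C2, C8 and O9 form a ring of four atoms. One molecule gives two. C5 now bears the hydroperoxy group in place of C2, next to its two nitrogens, and the new triple bond stands in propyne, with the methyl group on C2 and the hydrogen on C8. The geometries come from B3LYP-D3(BJ)/def2-SVP; the barriers, electronic energies in the gas phase, count from the minimum at the reactant end of the path. This step's barrier reads 97.0 kcal/mol at B3LYP-D3(BJ)/def2-SVP and 94.2 kcal/mol at ωB97M-V/def2-TZVP, a move by -2.8 kcal/mol. In its class, 87 steps computed alike, the same change comes to +0.3 kcal/mol in the median and to between -4.0 kcal/mol and +4.1 kcal/mol in eight of ten: this step lies inside that span. A small median move, +0.3 kcal/mol: the allowance is what to mind; for a next step of this class computed alike, add the class's median to its barrier at B3LYP-D3(BJ)/def2-SVP and allow 4.3 kcal/mol either way for the barrier at ωB97M-V/def2-TZVP: eight of ten or more of the counted steps lay inside. Left as it stands, this step's 97.0 kcal/mol at B3LYP-D3(BJ)/def2-SVP lies 2.8 kcal/mol from its barrier at ωB97M-V/def2-TZVP; adding the median gives 97.3 kcal/mol and leaves 3.1 kcal/mol: within the allowance; on this step the median added makes the miss larger, not smaller. This step is itself among the 87 steps counted.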